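Take the groups at the reacting atoms straight from the drawing, and you will find them all in this line: `CC(=O)O/[CH:9]=[CH:4]/[CH:5]=[CH:3]/C.N#C[C:6]#[CH:8]>>CC(=O)O[C@H:9]1[CH:4]=[CH:5][C@@H:3](C)[CH:8]=[C:6]1C#N`.

The step drawn here, read from left to right, is a Diels-Alder reaction with an alkyne as the dienophile.

What are you looking at on the left? The diene `C/[CH:3]=[CH:5]/[CH:4]=[CH:9]/OC(C)=O` has one double bond between C9 and C4 and another between C5 and C3, both drawn trans. Its two ends differ: C9 carries an acetoxy group, bound through oxygen, and C3 carries a methyl group. The alkyne `[CH:8]#[C:6]C#N` has a triple bond between C6 and C8, with a cyano group on C6 and a hydrogen on C8.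

And on the right? You now have one molecule, `CC(=O)O[C@H:9]1[CH:4]=[CH:5][C@@H:3](C)[CH:8]=[C:6]1C#N`, with a six-membered ring made of C9, C4, C5, C3, C8 and C6.

Which bonds are new? Two bonds form: C3-C8 joins the methyl-bearing end of the diene to the hydrogen-bearing carbon of the alkyne, and C9-C6 joins the acetoxy-bearing end to the cyano-bearing carbon.

Which bonds are gone? None outright: each one on the left still stands on the right, some with a changed order. C3-C5 drops to a single bond, C4-C9 drops to a single bond, and C5-C4 rises to a double bond. C8-C6, triple in the alkyne, is drawn double in the ring.

What do you see at the ends of the former diene? C9 and C3 are stereocentres in the product, each drawn with a defined configuration.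

Energies, geometries and harmonic frequencies alike come from B3LYP-D3(BJ)/def2-SVP, gas phase; throughout this class two molecules become one; both reaction energies are differences between the separate, relaxed molecules of the two sides, product side less reactant side; 298.15 K, every species an ideal gas at 1 atm.

This step has an electronic reaction energy of -62.8 kcal/mol; in free energy it stands at -45.7 kcal/mol: a correction of +17.1 kcal/mol.

Two molecules end as one, so free motion has turned into vibration: the entropy term alone comes to +13.4 kcal/mol; the rest of the correction, +3.7 kcal/mol, is zero-point energy and thermal enthalpy.

Leaving the class aside and counting all 22,021 computed steps in which two molecules become one, none larger than 28 non-hydrogen atoms, +18.1 kcal/mol is the median correction, and from +16.1 kcal/mol to +19.7 kcal/mol lie four in five; where no class is known, add 18.1 kcal/mol to the electronic reaction energy and keep a margin of 2.0 kcal/mol. The margin is too narrow for some kinds of joining, though, whose correction is only about 15 kcal/mol.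

In this one class 121 steps are counted: median correction +16.6 kcal/mol, four fifths of them between +15.6 kcal/mol and +19.0 kcal/mol; this step lies inside that range.

On a further step of the class the estimate of the reaction energy in free energy is its electronic reaction energy plus 16.6 kcal/mol, give or take 2.4 kcal/mol, that range's farthest reach from its median; both margins are on the correction between the two kinds of energy, neither on the level's own error.

Here the rule by the count of molecules yields -44.7 kcal/mol and the calculation -45.7 kcal/mol: a gap of 1.0 kcal/mol, inside that rule's margin of 2.0 kcal/mol.

By the class's rule the estimate is -62.8 kcal/mol plus 16.6 kcal/mol, or -46.2 kcal/mol: a gap of 0.5 kcal/mol to the computed -45.7 kcal/mol, inside that rule's margin of 2.4 kcal/mol; the nearer estimate is the class's.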